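`CS[C:8](=[S:2])[O:1][CH2:3]/[CH:4]=[CH:9]/C(=O)C(F)(F)F`

A: Take the ring of six atoms in which the bonds change, S2, C8, O1, C3, C4 and C9, as they stand in `CS[C:8](=[S:2])[O:1][CH2:3]/[CH:4]=[CH:9]/C(=O)C(F)(F)F>>CS[C:8]([S:2][C@@H:9](C(=O)C(F)(F)F)[CH:4]=[CH2:3])=[O:1]`. The step drawn here, read from left to right, is a [3,3] rearrangement of an O-allylic thiono compound to the S-allylic thiolo compound, drawn as one step.

B: Which bonds are involved, going by the drawing?

A: S2-C9 forms and O1-C3 breaks. C8-O1 rises to a double bond and C3-C4 rises to a double bond. S2-C8 drops to a single bond and C4-C9 drops to a single bond. Outside the ring, C9 carries a trifluoroacetyl group and C8 a methylsulfanyl group.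

B: What shape does the ring take at the saddle point?

A: A boat: the six atoms lie roughly as in the boat form of cyclohexane, not as in its chair form.

B: How high is that saddle point? And does one number describe it, whichever kind of energy and whichever level we pick?

A: Start with the convention. What follows is electronic energy at ωB97M-V/def2-TZVP on geometries from B3LYP-D3(BJ)/def2-SVP in the gas phase, with each barrier counted from the reactant at its lowest located minimum, wherever nothing else is named. The bare electronic energy gives the step a barrier of 34.2 kcal/mol at ωB97M-V/def2-TZVP//B3LYP-D3(BJ)/def2-SVP in the gas phase, in electronic energy, above the reactant at its lowest located minimum.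

B: Now go through the kinds of energy in turn.

A: With zero-point energy the step shows a barrier of 33.0 kcal/mol at ωB97M-V/def2-TZVP//B3LYP-D3(BJ)/def2-SVP in the gas phase, in electronic energy with zero-point energy, above the reactant at its lowest located minimum. In enthalpy the calculation places it at a barrier of 32.6 kcal/mol at ωB97M-V/def2-TZVP//B3LYP-D3(BJ)/def2-SVP in the gas phase, in enthalpy, above the reactant at its lowest located minimum.

B: And the free energy?

A: The free energy of activation is the free-energy gap between the transition state and the reactant, the quantity that enters a rate through transition-state theory. The harmonic treatment yields a barrier of 35.2 kcal/mol at ωB97M-V/def2-TZVP//B3LYP-D3(BJ)/def2-SVP in the gas phase, in free energy (harmonic, 1 atm), above the reactant at its lowest located minimum. Moving the standard state yields a barrier of 35.2 kcal/mol at ωB97M-V/def2-TZVP//B3LYP-D3(BJ)/def2-SVP in the gas phase, in free energy (harmonic, 1 M), above the reactant at its lowest located minimum. Treating the low modes after Grimme yields a barrier of 34.2 kcal/mol at ωB97M-V/def2-TZVP//B3LYP-D3(BJ)/def2-SVP in the gas phase, in free energy (low modes after Grimme, 1 atm), above the reactant at its lowest located minimum. Both changes at once yield a barrier of 34.2 kcal/mol at ωB97M-V/def2-TZVP//B3LYP-D3(BJ)/def2-SVP in the gas phase, in free energy (low modes after Grimme, 1 M), above the reactant at its lowest located minimum.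

B: What do the same swaps do on the level that made the geometries?

A: At B3LYP-D3(BJ)/def2-SVP in the gas phase, electronic energy with zero-point energy in place of electronic energy lowers the barrier, counted from the reactant at its lowest located minimum, by 1.2 kcal/mol. Next, at B3LYP-D3(BJ)/def2-SVP in the gas phase, enthalpy in place of electronic energy lowers the barrier, counted from the reactant at its lowest located minimum, by 1.6 kcal/mol. For the harmonic free energy, at B3LYP-D3(BJ)/def2-SVP in the gas phase, free energy (harmonic, 1 atm) in place of electronic energy moves the barrier, counted from the reactant at its lowest located minimum, by 1.0 kcal/mol: the two values count as about the same. With the low modes treated after Grimme, at B3LYP-D3(BJ)/def2-SVP in the gas phase, free energy (low modes after Grimme, 1 atm) in place of electronic energy moves the barrier, counted from the reactant at its lowest located minimum, by 0.0 kcal/mol: the two values count as about the same.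

B: Now hold the structures and change the functional. What happens to the electronic barrier?

A: Level after level on the same structures (the saddle point and the minima on both sides, from B3LYP-D3(BJ)/def2-SVP), the barrier in electronic energy above the reactant at its lowest located minimum in the gas phase reads 27.2 kcal/mol at B3LYP-D3(BJ)/def2-SVP, 33.8 kcal/mol at M06-2X/6-311+G(d,p), 34.2 kcal/mol at ωB97X-D/6-311+G(d,p) and 34.2 kcal/mol at ωB97M-V/def2-TZVP. Against the geometry's own level, from B3LYP-D3(BJ)/def2-SVP to M06-2X/6-311+G(d,p)//B3LYP-D3(BJ)/def2-SVP the barrier, counted from the reactant at its lowest located minimum, rises by 6.6 kcal/mol; both barriers are in electronic energy in the gas phase. A range-separated case reads the same way: from B3LYP-D3(BJ)/def2-SVP to ωB97X-D/6-311+G(d,p)//B3LYP-D3(BJ)/def2-SVP the barrier, counted from the reactant at its lowest located minimum, rises by 7.0 kcal/mol; both barriers are in electronic energy in the gas phase.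

B: And where does the step lead?

A: The step has a -0.9 kcal/mol reaction energy at B3LYP-D3(BJ)/def2-SVP in the gas phase, in electronic energy, between the minima at the two ends of the path. It also has a -2.0 kcal/mol reaction energy at ωB97M-V/def2-TZVP//B3LYP-D3(BJ)/def2-SVP in the gas phase, in electronic energy, between the minima at the two ends of the path.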